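`OO[C:9]1([OH:4])N[CH2:3]1.[CH2:6]=[CH2:8]`

The ring of atoms in which the bonds change has six members at the saddle point: H4, O4, C9, C3, C8 and C6. Start from the drawing. The starting material `OO[C:9]1([OH:4])[CH2:3]N1` holds a three-membered ring of C9, C3 and nitrogen, with a hydroxyl group and a hydroperoxy group on C9, and its partner is ethene, `[CH2:6]=[CH2:8]`. The hydroxyl hydrogen moves across to the far end of the ethene: O4-H4 breaks and C6-H4 forms. C3-C8 forms and C3-C9 breaks, so the small ring opens. C9-O4 rises to a double bond and C8-C6 drops to a single bond. What comes out is the open chain `[CH3:6][CH2:8][CH2:3]N[C:9](=[O:4])OO`, with C6 as the methyl end of a propyl group on nitrogen.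

How high is the climb for this step, and what number do other levels give on the same structures? The saddle point and the minima on both sides were optimised at B3LYP-D3(BJ)/def2-SVP in gas phase, and B3LYP/def2-SVP and M06-2X/def2-TZVP are single points on those geometries. For what comes next, energies are given in electronic energy at B3LYP-D3(BJ)/def2-SVP in the gas phase, unless something else is named, and a barrier is counted from the separated molecules.

The calculation places the step at a 37.2 kcal/mol barrier in electronic energy above the separated molecules at B3LYP-D3(BJ)/def2-SVP in the gas phase. The first single point gives a 42.4 kcal/mol barrier in electronic energy above the separated molecules at B3LYP/def2-SVP//B3LYP-D3(BJ)/def2-SVP in the gas phase. The second single point gives a 47.0 kcal/mol barrier in electronic energy above the separated molecules at M06-2X/def2-TZVP//B3LYP-D3(BJ)/def2-SVP in the gas phase.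

How far does each of these stand from the geometry's own level? Taking the same order, going from B3LYP-D3(BJ)/def2-SVP to B3LYP/def2-SVP//B3LYP-D3(BJ)/def2-SVP, in electronic energy in the gas phase, raises the barrier, counted from the separated molecules, by 5.2 kcal/mol. In the same way, going from B3LYP-D3(BJ)/def2-SVP to M06-2X/def2-TZVP//B3LYP-D3(BJ)/def2-SVP, in electronic energy in the gas phase, raises the barrier, counted from the separated molecules, by 9.8 kcal/mol.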